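`C1CO[B:5]([CH2:9][C:3]#[C:1]C2CC2)O1.C[CH:2]=[O:7]>>C[C@H:2]([C:1](C1CC1)=[C:3]=[CH2:9])[O:7][B:5]1OCCO1`

`COC[C:1]#[C:3][CH2:9][B:5]1OCCO1.C[CH:2]=[O:7]>>COC[C:1](=[C:3]=[CH2:9])[C@H:2](C)[O:7][B:5]1OCCO1`

One class holds both reactions shown: taken from left to right as drawn, either one is a propargylboration of an aldehyde, in which the far end of the triple bond takes the carbonyl carbon over a ring of six.

Both reactions start from the same aldehyde, acetaldehyde, and from the same boron ring, in which B5 carries two oxygens. In the cyclopropyl member and the methoxymethyl member alike, the left-hand side is two molecules: the aldehyde with its C2-O7 double bond, and a chain in which B5 is bonded to the methylene carbon C9, C9 to C3, and C3 by a triple bond to C1. The right-hand side of each is one molecule. C1 has a new bond to C2, the former carbonyl carbon, and B5 has a new bond to O7. The bond C9-B5 is gone. C3-C9 rises to a double bond, C1-C3 drops to a double bond, and O7-C2 drops to a single bond. The one group that is changed stands on C1 on both sides, directly on an atom whose bonds change. In the cyclopropyl member it is a three-membered carbon ring, joined to C1 through one ring carbon. In the methoxymethyl member it is a methylene carbon bearing a methoxy group.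

Only the kind of energy changes; level and medium stay B3LYP-D3(BJ)/def2-SVP and the gas phase; for both members the reaction energy is taken between the separate, relaxed molecules of the two sides, right-hand side less left-hand side; a difference of 1.0 kcal/mol or less is too close to call; above that, the lower reaction energy is the more negative or less positive one; structures are not part of the comparison: reactants and products are those of B3LYP-D3(BJ)/def2-SVP, and so are the harmonic frequencies; free energy is meant at 298.15 K, with each molecule as an ideal gas at 1 atm; two molecules end as one in both reactions: translation and rotation are given up for vibration, a loss of entropy that the free energy counts and the electronic energy does not.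

For the reaction energy in electronic energy the calculation returns -43.7 kcal/mol for the cyclopropyl member and -49.2 kcal/mol for the methoxymethyl member; the difference comes to 5.5 kcal/mol, and the lower value belongs to the methoxymethyl member.

The cyclopropyl member has a reaction energy of -25.2 kcal/mol in free energy, the methoxymethyl member one of -29.6 kcal/mol; the difference comes to 4.4 kcal/mol, and the lower value belongs to the methoxymethyl member.

The difference, the methoxymethyl member's reaction energy less the cyclopropyl member's, is itself a reaction energy: that of a formal exchange, the methoxymethyl member's reaction run forwards and the cyclopropyl member's run backwards.

The step from electronic energy to free energy changes the reaction energy of the cyclopropyl member by +18.5 kcal/mol and that of the methoxymethyl member by +19.6 kcal/mol; that takes the difference from -5.5 kcal/mol to -4.4 kcal/mol: a change of 1.1 kcal/mol.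

From 41 reactions of this class 37 pairs were formed and counted: a reaction energy shifts by 16.4 kcal/mol in the median, a difference by 1.0 kcal/mol (sizes only); eight in ten differences change by 1.3 kcal/mol at most; for the 26 pairs that can be ranked in electronic energy, the ranking in free energy is the same in 23, reversed in none and too close to call in 3; this pair was itself counted for the class.

If a further pair from the class is to be judged, take the difference in free energy to be its value in electronic energy: within 1.3 kcal/mol of that value eight times out of ten; the ranking is kept in 23 of 26 ranked pairs; single reaction energies are shifted at least twice as much, 16.4 kcal/mol against 1.0 kcal/mol in the median; agreement between the two settings is counted; the accuracy of the harmonic treatment is a separate matter.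

For this pair the rule is off by 1.1 kcal/mol, a miss within the 1.3 kcal/mol that covers eight pairs in ten; the ranking is the same both times: the methoxymethyl member lies lower in electronic energy and in free energy.

How often such an estimate holds was counted on some computed cases of the class; for further cases it may hold less often.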